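`Cl[C:3]([CH:1]=[CH2:7])=[CH2:2].c1cncc(C[CH:5]=[O:8])c1`

Notes to self, starting from the drawing. Chlorine sits on C3, and C3 carries the terminal methylene C2. C3 is also joined to C1, whose double bond runs to the methylene C7. In the other molecule, C5 is the aldehyde carbon, double-bonded to O8, and it carries a methylene group that leads to a pyridine ring. The step as drawn:

`Cl[C:3]([CH:1]=[CH2:7])=[CH2:2].c1cncc(C[CH:5]=[O:8])c1>>Cl[C:3]1=[CH:1][CH2:7][C@@H:5](Cc2cccnc2)[O:8][CH2:2]1`

The step drawn here, read from left to right, is a hetero-Diels-Alder reaction of a diene with a heterodienophile.

Reading the two sides against each other: two bonds form, C7-C5 and C2-O8. C1-C3 rises to a double bond. C7-C1 drops to a single bond, C3-C2 drops to a single bond, and C5-O8 drops to a single bond. The product ring holds six atoms, O8 among them, and chlorine stays on C3. At the saddle point the reacting atoms form a ring of six atoms, and the shape is exo.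

The saddle point and the minima on both sides were optimised at B3LYP-D3(BJ)/def2-SVP. Every other level here is a single point on those geometries. What I want to pin down: how high is the barrier, how far does that number differ from level to level, and how much energy does the step release?

Here the level is B3LYP-D3(BJ)/def2-SVP in the gas phase, energies are told in electronic energy and a barrier is measured from the separated molecules, save where something else is named.

Differences come first, one functional after another. Take the single point with the second functional. With B3LYP-D3(BJ)/def2-SVP as the reference, M06-2X/6-31G(d)//B3LYP-D3(BJ)/def2-SVP gives a barrier, counted from the separated molecules, that is 1.6 kcal/mol higher, in electronic energy in the gas phase.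

The remaining two levels share a functional and differ in basis set. Here is the first of the pair: with B3LYP-D3(BJ)/def2-SVP as the reference, ωB97X-D/6-311+G(d,p)//B3LYP-D3(BJ)/def2-SVP gives a barrier, counted from the separated molecules, that is 4.9 kcal/mol higher, in electronic energy in the gas phase. Now the second of the pair: with B3LYP-D3(BJ)/def2-SVP as the reference, ωB97X-D/def2-TZVP//B3LYP-D3(BJ)/def2-SVP gives a barrier, counted from the separated molecules, that is 6.4 kcal/mol higher, in electronic energy in the gas phase.

Now the barriers themselves, in the same order of levels. One set of structures, the saddle point and the minima on both sides as optimised at B3LYP-D3(BJ)/def2-SVP, gives a barrier in electronic energy above the separated molecules in the gas phase of 20.2 kcal/mol at B3LYP-D3(BJ)/def2-SVP, 21.8 kcal/mol at M06-2X/6-31G(d), 25.1 kcal/mol at ωB97X-D/6-311+G(d,p) and 26.6 kcal/mol at ωB97X-D/def2-TZVP.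

On to the reaction energies, in that order again, product against starting materials. For the geometry's own level, the calculation finds a reaction energy that comes to -29.2 kcal/mol between the separate, relaxed molecules of the two sides, in electronic energy at B3LYP-D3(BJ)/def2-SVP in the gas phase. Next comes a reaction energy that comes to -35.7 kcal/mol between the separate, relaxed molecules of the two sides, in electronic energy at M06-2X/6-31G(d)//B3LYP-D3(BJ)/def2-SVP in the gas phase. The last two single points yield a reaction energy that comes to -29.7 kcal/mol between the separate, relaxed molecules of the two sides, in electronic energy at ωB97X-D/6-311+G(d,p)//B3LYP-D3(BJ)/def2-SVP in the gas phase and a reaction energy that comes to -28.7 kcal/mol between the separate, relaxed molecules of the two sides, in electronic energy at ωB97X-D/def2-TZVP//B3LYP-D3(BJ)/def2-SVP in the gas phase.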